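State what the step `CC[N:2]=[C:1]=NC.C[C:6](=[O:8])[OH:3]>>CC[NH:2]/[C:1](=N/C)[O:8][C:6](C)=[O:3]` costs and how its bonds stand at the transition state.

The forecaster could see the structures, the bonds that change, the level and the medium; it could see no number from the calculation. The step drawn here, read from left to right, is an addition of a carboxylic acid to a carbodiimide over a ring of six, giving the O-acylisourea. Partner A is `CC[N:2]=[C:1]=NC`, which bears C1 and N2, and partner B is `C[C:6](=[O:8])[OH:3]`, which bears O3, C6, O8 and H3.

In partner A the central carbon C1 carries two double bonds, one to N2 and one to the other nitrogen. N2 bears the ethyl group and the other nitrogen bears the methyl group. In partner B the carbon C6 carries a methyl group, the double-bonded O8 and the hydroxyl oxygen O3, and H3 sits on O3. The drawing asks for two new bonds, N2-H3 and C1-O8, and for the loss of O3-H3. Read across the arrow, N2-C1 drops to a single bond, O8-C6 drops to a single bond and C6-O3 rises to a double bond. The other double bond of C1, the one to the methyl-bearing nitrogen, stays as drawn.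

The forecaster reasoned that O8 would attack C1 while O3 handed H3 to N2. It reasoned that these two events would be coupled in one motion through a cyclic arrangement. The forecaster thought C1 strongly electrophilic because both flanking nitrogens would pull electron density away from it. It also reasoned that N2 would be a good proton acceptor once attack on C1 began. The forecaster expected the cyclic geometry to let the proton move with ease. The forecaster guessed a value for the barrier from these points. It assumed that H3 would already stand close to N2 in the complex of the two partners. At the transition state H3 should sit roughly midway, slightly further from N2 than from O3. The new C1-O8 bond should be partly formed at that point. The forecaster concluded that this balance would make the transition state central.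

Now to the calculation, and to the frontier orbitals of the two partners. Partner A offers the HOMO of partner A at -6.7 eV at B3LYP-D3(BJ)/def2-SVP and the LUMO of partner A at 0.8 eV at B3LYP-D3(BJ)/def2-SVP. Partner B has the HOMO of partner B at -7.6 eV at B3LYP-D3(BJ)/def2-SVP and the LUMO of partner B at 0.2 eV at B3LYP-D3(BJ)/def2-SVP. The gap from the HOMO of partner A to the LUMO of partner B at B3LYP-D3(BJ)/def2-SVP, 6.9 eV, is smaller than the gap from the HOMO of partner B to the LUMO of partner A at B3LYP-D3(BJ)/def2-SVP, 8.4 eV.

The next question is the energy of the step. Unless something else is named, an energy here is an electronic energy at B3LYP-D3(BJ)/def2-TZVP on geometries from B3LYP-D3(BJ)/def2-SVP in the gas phase, and a barrier is counted from the complex of the two partners. For the step as a whole the calculation has a reaction energy of -3.5 kcal/mol in electronic energy between the minima at the two ends of the path at B3LYP-D3(BJ)/def2-TZVP//B3LYP-D3(BJ)/def2-SVP in the gas phase. To get there the path must pass a barrier of 16.3 kcal/mol in electronic energy above the complex of the two partners at B3LYP-D3(BJ)/def2-TZVP//B3LYP-D3(BJ)/def2-SVP in the gas phase. The blind forecast of 14.0 kcal/mol for the barrier in electronic energy above the complex of the two partners at B3LYP-D3(BJ)/def2-TZVP//B3LYP-D3(BJ)/def2-SVP in the gas phase came out 2.3 kcal/mol too low.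

Geometry comes next, beginning with the proton. On the oxygen side the path has an O3-H3 distance of 1.00 Å at the reactant end of the path and an O3-H3 distance of 1.35 Å at the transition state. The forecast of 1.15 Å for O3-H3 came out 0.20 Å too short. On the nitrogen side the path ends with an N2-H3 distance of 1.02 Å at the product end of the path and passes through an N2-H3 distance of 1.16 Å at the transition state. The forecast of 1.30 Å for N2-H3 came out 0.14 Å too long. The third drawn bond shows a C1-O8 distance of 2.10 Å and a C1-O8 distance of 1.41 Å at the product end of the path.

Charges are IAO charges and bond orders are Wiberg bond orders in the IAO basis, at B3LYP-D3(BJ)/def2-SVP. At H3 the calculation starts from H3 with a charge of 0.34 e at the reactant end of the path and arrives at H3 with a charge of 0.29 e at the transition state. The oxygen that gives up the proton goes from O3 with a charge of -0.48 e at the reactant end of the path to O3 with a charge of -0.52 e at the transition state. The oxygen that meets C1 goes from O8 with a charge of -0.50 e at the reactant end of the path to O8 with a charge of -0.53 e at the transition state.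

The saddle point has an N2-H3 bond order of 0.56, an O3-H3 bond order of 0.31 and a C1-O8 bond order of 0.23. Among the bonds of the heavy atoms it has a C6-O3 bond order of 1.43, an N2-C1 bond order of 1.49 and an O8-C6 bond order of 1.46.

How far have the bonds come? N2-H3 stands at 61% of its change in bond order, O3-H3 stands at 61% of its change in bond order, and C1-O8 stands at 25% of its change in bond order. Along the path N2-H3 changes before C1-O8, and along the path O3-H3 and N2-H3 change together. The path has a single stage. And over the drawn bonds as a set? The three forming and breaking bonds have made 49% of their change in bond order on average at the transition state. The blind forecast that the transition state would be central holds: this is a central transition state.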